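Start at the reactant end of the path, where no bond has begun to change and the two molecules are still separate: `[CH:1]#[N+:8][NH-:3].C[C:4](C1CC1)=[CH2:2]>>C[C@@:4]1(C2CC2)[NH:3][N:8]=[CH:1][CH2:2]1`. As drawn, from left to right, this step is a 1,3-dipolar cycloaddition of a nitrile imine to an alkene.

Take the left-hand molecule atom by atom. It is a chain of three heavy atoms: C1, N8 and N3. C1 carries one hydrogen and is joined to N8 by a triple bond. N8 has no hydrogen, bears the positive formal charge and is joined by a single bond to N3. N3 carries one hydrogen and the negative formal charge. Those two hydrogens are the only substituents on the chain.

The right-hand molecule is the alkene, and its double bond runs between C2 and C4. C2 is a methylene end with two hydrogens. C4 has no hydrogen: it carries a methyl group and a cyclopropyl group, and that three-membered ring is bonded directly to the alkene carbon.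

Now match the ends. Two new bonds are needed to close the ring. C1-C2 forms between the carbon end of the chain and the methylene end of the alkene. N3-C4 forms between the nitrogen end of the chain and the alkene carbon with the two groups on it. C1-N8 drops to a double bond, and C2-C4 drops to a single bond. N8 and N3 remain joined, and the hydrogens on C1 and N3 stay where they are. No bond breaks outright in this step, and the product is drawn with no formal charges.

The product is a five-membered ring. Going round it, the atoms are C4, N3, N8, C1, C2 and back to C4. C2 is now a ring methylene between C1 and C4. C4 has four different neighbours: the methyl group, the cyclopropyl group, N3 and C2. The product is drawn with one defined configuration at that carbon. The methyl group and the cyclopropyl ring come through unchanged. On the way there, at the saddle point, the reacting atoms form a ring of five atoms.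

Counted from the complex of the two partners, the energies are electronic, at B3LYP-D3(BJ)/def2-SVP in the gas phase; how far a bond has come is measured by the share made of its change in Wiberg bond order from end to end of the path. 11.1 kcal/mol is the barrier, -55.9 kcal/mol the reaction energy. The saddle point in numbers: C1-C2 2.27 Å (bond order 0.27) and N3-C4 2.52 Å (bond order 0.17). At the saddle point the two forming bonds have come 22% of their way on the mean; its class, 273 steps computed alike, has a median of 23%, with eight of ten from 19% to 26%: this step lies inside that span. Up to a reaction energy of -56.0 kcal/mol, their median, these steps make up the more downhill half, with saddle points at a median of 22%; the other half at 25%: in this class the bonds have come less far at the saddle points of the more downhill steps; this step is of the less downhill half. Taken class by class, 87 classes computed alike: the classes' saddle points lie at a median of 27% in the third with the most downhill median reaction energies (-107.9 kcal/mol to -31.5 kcal/mol), 39% in the middle third, 51% in the third at the uphill end (-9.5 kcal/mol to +39.7 kcal/mol); this step's class, at -56.0 kcal/mol, belongs to the first third; for related steps textbooks know this direction, the more downhill the earlier the saddle point, as the Hammond postulate. On a next step of this step's class allow for 4 points to either side of the class's median: eight of ten or more of its steps lie within that; less far the more downhill that next step is.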